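Student: Which number is the barrier of this step, when one saddle point can be quoted in so many ways?

Tutor: Start with the drawing: `[cH:3]1[cH:2][n:5][n:6][cH:11][n:8]1.CC(=O)O[CH:1]=[C:9](C)C>>CC(=O)O[C@@H:1]1[C@H:11]2[N:6]=[N:5][C@H:2]([CH:3]=[N:8]2)[C:9]1(C)C`. The second partner has a double bond between C1 and C9. C1 carries the acetoxy group, and C9 carries two methyl groups. The first partner is a six-membered ring with three nitrogens. In that ring C11 sits between N6 and N8, while C2 has N5 and C3 as neighbours. C2-C9 and C11-C1 form, so two new bonds join the partners. In the drawn product N5-N6 and C3-N8 are double bonds, and C1-C9 has dropped to a single bond.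

As drawn, from left to right, this step is a Diels-Alder reaction of an azine with an alkene.

The forecaster reasoned that the acetoxy group on C1 would push electron density into C1-C9. The ring nitrogens should pull the ring's empty orbital down, and the forecaster expected a small gap between the partners. It reasoned that this gap should put the barrier below that of an ordinary pairing of unactivated partners. The forecaster judged the pairing of C9 with C2 to be electronically less ideal, and it expected a barrier above that of the opposite orientation. On the energy of the whole step, the forecaster reasoned that trading two pi bonds for two sigma bonds would release energy. It expected the bicyclic frame and the quaternary C9 beside C1 to trim that gain.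

Now for numbers. Here the level is ωB97M-V/def2-TZVP//B3LYP-D3(BJ)/def2-SVP in the gas phase, energies are told in electronic energy and a barrier is measured from the separated molecules, save where something else is named. The calculation gives a barrier of 21.7 kcal/mol at ωB97M-V/def2-TZVP//B3LYP-D3(BJ)/def2-SVP in the gas phase, in electronic energy, above the separated molecules. The blind forecast of 24.0 kcal/mol for the barrier in electronic energy above the separated molecules at ωB97M-V/def2-TZVP//B3LYP-D3(BJ)/def2-SVP in the gas phase turned out 2.3 kcal/mol too high.

Keep the same saddle point and change the kind of energy. Zero-point energy comes next, with a barrier of 23.3 kcal/mol at ωB97M-V/def2-TZVP//B3LYP-D3(BJ)/def2-SVP in the gas phase, in electronic energy with zero-point energy, above the separated molecules. Enthalpy brings a barrier of 22.3 kcal/mol at ωB97M-V/def2-TZVP//B3LYP-D3(BJ)/def2-SVP in the gas phase, in enthalpy, above the separated molecules. Free energy brings a barrier of 37.7 kcal/mol at ωB97M-V/def2-TZVP//B3LYP-D3(BJ)/def2-SVP in the gas phase, in free energy (harmonic, 1 atm), above the separated molecules.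

The treatment after Grimme gives each vibration an entropy between that of a harmonic oscillator and that of a free rotor, the closer to the rotor the softer the vibration, while zero-point energy and enthalpy stay harmonic. This treatment gives a barrier of 37.9 kcal/mol at ωB97M-V/def2-TZVP//B3LYP-D3(BJ)/def2-SVP in the gas phase, in free energy (low modes after Grimme, 1 atm), above the separated molecules. The other standard state brings a barrier of 35.8 kcal/mol at ωB97M-V/def2-TZVP//B3LYP-D3(BJ)/def2-SVP in the gas phase, in free energy (harmonic, 1 M), above the separated molecules and a barrier of 36.0 kcal/mol at ωB97M-V/def2-TZVP//B3LYP-D3(BJ)/def2-SVP in the gas phase, in free energy (low modes after Grimme, 1 M), above the separated molecules.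

Now move the zero, because the two partners can first settle into a complex. The climb from there is a barrier of 28.9 kcal/mol at ωB97M-V/def2-TZVP//B3LYP-D3(BJ)/def2-SVP in the gas phase, in electronic energy, above the complex of the two partners. The same start yields a barrier of 32.5 kcal/mol at ωB97M-V/def2-TZVP//B3LYP-D3(BJ)/def2-SVP in the gas phase, in free energy (harmonic, 1 atm), above the complex of the two partners. Grimme's treatment yields a barrier of 31.6 kcal/mol at ωB97M-V/def2-TZVP//B3LYP-D3(BJ)/def2-SVP in the gas phase, in free energy (low modes after Grimme, 1 atm), above the complex of the two partners.

Last, where the step leads. The step has a -16.9 kcal/mol reaction energy at ωB97M-V/def2-TZVP//B3LYP-D3(BJ)/def2-SVP in the gas phase, in electronic energy, between the separate, relaxed molecules of the two sides. The blind forecast of -17.0 kcal/mol for the reaction energy in electronic energy between the separate, relaxed molecules of the two sides at ωB97M-V/def2-TZVP//B3LYP-D3(BJ)/def2-SVP in the gas phase turned out 0.1 kcal/mol too low, which counts as a hit. The path has a -8.6 kcal/mol reaction energy at ωB97M-V/def2-TZVP//B3LYP-D3(BJ)/def2-SVP in the gas phase, in electronic energy, between the minima at the two ends of the path. The path also has a -0.8 kcal/mol reaction energy at B3LYP-D3(BJ)/def2-SVP in the gas phase, in electronic energy, between the minima at the two ends of the path.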